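Start with the groups on and next to the reacting atoms, and read them off the reaction as drawn: `C/[C:9](=[N:6]\c1cccc(F)c1)[O:4][c:3]1ccccc1>>C[C:9]([N:6](c1cccc(F)c1)[c:3]1ccccc1)=[O:4]`. As drawn, from left to right, this step is a Chapman rearrangement. What sits on the left? A single molecule. Its central carbon, C9, bears a methyl group, a double bond to N6 and a single bond to O4. What does N6 carry beyond C9? One aromatic ring, a phenyl ring with a fluorine at the meta position. And O4? It carries a plain phenyl ring, and C3 is the ring carbon joined to O4. C3 bears no hydrogen: its neighbours are two ring carbons and O4. So C9 links the two rings through two different atoms, nitrogen on one side and oxygen on the other. The fluorine stands on the ring at N6, away from the bonds that change.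

Which bonds change, then? You need four labelled atoms to tell it. C3-O4 breaks and C3-N6 forms, so the phenyl ring leaves oxygen and ends on nitrogen. O4-C9 rises to a double bond, and C9-N6 drops to a single bond. Does anything else take part? One molecule stands on each side of the arrow, with the same atoms. Two six-membered rings stand on each side as well, and no ring opens or closes as drawn. The methyl group stays on C9, and the fluorinated ring stays on N6.

What is new on the right is an amide: N6 holds both aromatic rings as well as C9, and O4 stands as the carbonyl oxygen of C9, bound to no other atom.

B3LYP-D3(BJ)/def2-SVP, gas phase, for energies, geometries and harmonic frequencies alike; in this class one molecule passes through the saddle point, and both barriers count from the reactant at its lowest located minimum. Added here is the change in zero-point energy, the energy that a molecule's vibrations keep even at absolute zero. The barrier goes from 42.1 kcal/mol in electronic energy to 40.5 kcal/mol with zero-point energy: by -1.6 kcal/mol. In the 127 reactions counted for this class the median correction is -1.7 kcal/mol, four in five from -1.9 kcal/mol to -1.4 kcal/mol. Among these reactions a correction of -1.7 kcal/mol brought the electronic barrier to the one with zero-point energy, within a margin of 0.3 kcal/mol, in at least four cases in five. 42.1 kcal/mol less 1.7 kcal/mol leaves 40.4 kcal/mol; computed: 40.5 kcal/mol; the gap, 0.1 kcal/mol, lies inside the margin.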